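Taking the bonds first, the step to read is `[CuH:4]<-1(<-[C]2N(c3c(C)cccc3C)C=CN2c2c(cccc2C)C)<-[CH2:3]=[CH:2]1CN(OCc1ccc(cc1)OC)c1ccccn1>>[Cu:4]([CH2:3][CH2:2]CN(c1ncccc1)OCc1ccc(OC)cc1)<-[C]1N(c2c(C)cccc2C)C=CN1c1c(C)cccc1C`. In the drawing C2-H4 forms while Cu4-H4 and Cu4-C2 break. The step is the shift of a hydride from copper to the inner carbon of a bound alkene.

What does the metal hold? In the starting complex Cu4 holds a dixylyl imidazolylidene carbene. The carbene carbon sits between two nitrogens of a five-membered ring, and each of those nitrogens bears a methyl-substituted aromatic ring. Cu4 also holds H4 as a hydride and, side-on, the alkene C2-C3. Here C3 is the end carbon, and C2 carries a side chain ending in an amine with aromatic groups. The drawn end has Cu4 bonded to C3 and to the carbene carbon, and C3 is bonded to C2, which now holds the side chain and the former H4. Both energies and geometries were produced by a neural network potential, OrbMol v2; the potential was trained to reproduce ωB97M-V/def2-TZVPD, and geometries and energies carry a correction from a small network, which learned at that level from related steps but from none that leave copper on the end carbon.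

Several questions stay open in the drawing. Which carbon takes H4, and is the other direction of addition covered? The drawing fixed the direction of addition, the calculation did not find it, and the direction that puts Cu4 on C2 is not covered here. Could another group of the molecule compete? No other reactive group of the molecule was examined. What of the steps around this one? Just this step of the cycle was calculated. Which spin state applies? All three points were calculated with paired spins, as a singlet.

Now the geometry, point by point. In the reactant form Cu4-H4 is 1.57 Å, at the transition state 1.61 Å. In the reactant form Cu4-C2 is 2.03 Å, at the transition state 2.01 Å. C2-H4 is 1.62 Å in the transition structure. C2-C3 moves from 1.38 Å in the reactant form to 1.45 Å in the transition state. Bond lengths at the end are left out, as too few were checked.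

Then the energies. Gas-phase electronic energy is meant, counted from the first minimum. The forward step has an activation barrier of 12.0 kcal/mol. The path was followed from a single initial conformer. The end lies 22.6 kcal/mol below the start. From there the complex faces a return barrier of 34.6 kcal/mol. Zero-point energy is missing from the electronic energies, and a hydrogen moves in this step.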